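`Oc1ccc([C:4]([CH2:3][CH2:5][CH:6]=[CH2:7])=[CH2:2])cc1`

Student: When someone quotes the barrier of this rearrangement, which number do they mean?

Tutor: Look at the ring in which the bonds change. The atoms C2, C4, C3, C5, C6 and C7 make up a ring of six at the transition state, and its shape is a chair. The molecule is `Oc1ccc([C:4]([CH2:3][CH2:5][CH:6]=[CH2:7])=[CH2:2])cc1`. C4 bears the hydroxyphenyl group and a double bond to the methylene C2. The chain runs from C4 through C3 and C5 to the terminal alkene of C6 and C7. Read around the ring: C7-C2 forms and C5-C3 breaks. C6-C5 rises to a double bond, and so does C3-C4. C7-C6 drops to a single bond, and so does C4-C2. What comes out, `Oc1ccc([C:4](=[CH2:3])[CH2:2][CH2:7][CH:6]=[CH2:5])cc1`, is the same compound with its carbons in exchanged roles.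

How high is the saddle point, then, and how does the answer depend on what is counted? A convention comes before any value: what follows is electronic energy at ωB97M-V/def2-TZVP on geometries from B3LYP-D3(BJ)/def2-SVP in the gas phase wherever nothing else is named, with each barrier counted from the reactant at its lowest located minimum. On that footing the chair has a barrier in electronic energy above the reactant at its lowest located minimum at ωB97M-V/def2-TZVP//B3LYP-D3(BJ)/def2-SVP in the gas phase that comes to 36.9 kcal/mol.

Now walk through the kinds of energy. With the vibrational ground level included, one obtains a barrier in electronic energy with zero-point energy above the reactant at its lowest located minimum at ωB97M-V/def2-TZVP//B3LYP-D3(BJ)/def2-SVP in the gas phase that comes to 36.8 kcal/mol. The thermal terms then lead to a barrier in enthalpy above the reactant at its lowest located minimum at ωB97M-V/def2-TZVP//B3LYP-D3(BJ)/def2-SVP in the gas phase that comes to 36.0 kcal/mol. The free energy of activation is the difference in free energy between the saddle point and the reactant, and it is the quantity that enters the rate expression. For this step the calculation finds a barrier in free energy (harmonic, 1 atm) above the reactant at its lowest located minimum at ωB97M-V/def2-TZVP//B3LYP-D3(BJ)/def2-SVP in the gas phase that comes to 38.3 kcal/mol. Treating the soft vibrations differently yields a barrier in free energy (low modes after Grimme, 1 atm) above the reactant at its lowest located minimum at ωB97M-V/def2-TZVP//B3LYP-D3(BJ)/def2-SVP in the gas phase that comes to 37.8 kcal/mol. What does the standard state do? The harmonic value at the other standard state is a barrier in free energy (harmonic, 1 M) above the reactant at its lowest located minimum at ωB97M-V/def2-TZVP//B3LYP-D3(BJ)/def2-SVP in the gas phase that comes to 38.3 kcal/mol.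

Next, the level of theory. With nothing moved, keeping the structures of the saddle point and of the minima on both sides as B3LYP-D3(BJ)/def2-SVP gave them, the barrier in electronic energy above the reactant at its lowest located minimum in the gas phase is 30.3 kcal/mol at B3LYP-D3(BJ)/def2-SVP, 29.7 kcal/mol at B3LYP-D3(BJ)/6-31G(d), 31.9 kcal/mol at B3LYP-D3(BJ)/def2-TZVP, 33.5 kcal/mol at M06-2X/6-311+G(d,p) and 36.9 kcal/mol at ωB97M-V/def2-TZVP. Against the method that supplied the geometries, going from B3LYP-D3(BJ)/def2-SVP to B3LYP-D3(BJ)/6-31G(d)//B3LYP-D3(BJ)/def2-SVP, in electronic energy in the gas phase, moves the barrier, counted from the reactant at its lowest located minimum, by 0.6 kcal/mol, which counts as about the same. With the bigger basis, going from B3LYP-D3(BJ)/def2-SVP to B3LYP-D3(BJ)/def2-TZVP//B3LYP-D3(BJ)/def2-SVP, in electronic energy in the gas phase, raises the barrier, counted from the reactant at its lowest located minimum, by 1.6 kcal/mol. Changing the functional as well, going from B3LYP-D3(BJ)/def2-SVP to M06-2X/6-311+G(d,p)//B3LYP-D3(BJ)/def2-SVP, in electronic energy in the gas phase, raises the barrier, counted from the reactant at its lowest located minimum, by 3.2 kcal/mol.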